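`[H]/N=[C:7](/C)[NH2:8].N/[N:3]=[CH:5]/O`

Which bonds among C5, N3, C7 and N8 have to be made and broken in `[H]/N=[C:7](/C)[NH2:8].N/[N:3]=[CH:5]/O>>[H]/N=[C:7](/C)[N:3](N)[CH:5](O)[NH2:8]`? This step is classed by the bonds that change in it: two carbon-nitrogen bonds form, a carbon-nitrogen bond breaks and a carbon-nitrogen double bond becomes a single bond; the other members are steps that start from two molecules, taken from a public data set and computed anew, that share this pattern. Membership goes by the changing bonds and by which of them share an atom, not by what else the molecules bear; the largest member has 10 non-hydrogen atoms.

Which atoms do these changes join and part? N8-C5 forms, C7-N3 forms, C7-N8 breaks, and C5-N3 drops to a single bond.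

What do the two molecules bring to those atoms? In one, C7 bears a methyl group, a doubly bonded nitrogen with one hydrogen, and N8, an amino nitrogen with two hydrogens. In the other, C5 bears one hydrogen and a hydroxyl group and is doubly bonded to N3, and N3 bears an amino group.

What shape do the reacting atoms take at the saddle point? C7, N8, C5 and N3 form a ring of four atoms.

What is new in the product? It is an open chain in which C7 now bears N3 in the place of N8. N3 bears C7, C5 and its amino group, and C5 bears N8 beside its hydrogen and hydroxyl group.

Both barriers count from the separated molecules, at B3LYP-D3(BJ)/def2-SVP in the gas phase, with geometries and harmonic frequencies of that level; in this class two molecules meet at the saddle point. Zero-point energy is what a molecule's vibrations keep at absolute zero; a barrier takes in its change from starting point to saddle point. +1.4 kcal/mol: that is the correction of this step, whose barrier is 52.1 kcal/mol in electronic energy and 53.5 kcal/mol with zero-point energy. Four in five of 102 counted steps of the class show a correction from +0.1 kcal/mol to +1.9 kcal/mol, median +1.2 kcal/mol; this step's correction lies inside that range. Adding 1.2 kcal/mol to the electronic barrier of each of these steps gave the one with zero-point energy to within 1.1 kcal/mol in at least four cases in five: the margin to keep. For this step the sum is 53.3 kcal/mol, the computed barrier 53.5 kcal/mol: a gap of 0.2 kcal/mol, inside the margin.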